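`[CH2:8]=[N+:7]=[N-:6].COC(=O)[C:1](OC(C)=O)=[CH2:9]`

Bonds to make: C8-C1 forms and N6-C9 forms. Nothing is marked as breaking; C1-C9 drops to a single bond as the alkene carbons take on their new partners, and C8-N7 also drops to a single bond. The whole step, with labels, is `[CH2:8]=[N+:7]=[N-:6].COC(=O)[C:1](OC(C)=O)=[CH2:9]>>COC(=O)[C@@:1]1(OC(C)=O)[CH2:8][N:7]=[N:6][CH2:9]1`.

Who brings what. The small partner `[CH2:8]=[N+:7]=[N-:6]` has the methylene carbon C8 at one end and the terminal nitrogen N6 at the other, with N7 between them carrying the formal positive charge. The alkene `COC(=O)[C:1](OC(C)=O)=[CH2:9]` has C1 carrying both the methyl ester group and the acetoxy group, while C9 is a plain methylene end. So the substituted carbon C1 is joined to C8, and the unsubstituted C9 is joined to N6. The product `COC(=O)C1(OC(C)=O)CN=NC1` is a five-membered ring holding a nitrogen-nitrogen double bond, with a quaternary carbon bearing both oxygen-containing groups. At the saddle point the reacting atoms form a ring of five atoms, and the carbonyl group of the methyl ester is noted as s-cis to the reacting C1-C9 double bond.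

Note to self on how the numbers hang together: the saddle point and the minima on both sides were optimised once, and every other level is a single point on those same structures. Convention for everything below: the level is B3LYP-D3(BJ)/def2-SVP in the gas phase and the energies are given in electronic energy, unless something else is named; a barrier is counted from the separated molecules.

Questions to keep in mind. How high is the barrier at the level of the geometries themselves? What does each of the other levels make of it? By how much does each differ from the starting value, and in which direction?

For the barriers, the barrier in electronic energy above the separated molecules in the gas phase, always with the saddle point and the minima on both sides as optimised at B3LYP-D3(BJ)/def2-SVP, comes to 10.8 kcal/mol at B3LYP-D3(BJ)/def2-SVP, 13.1 kcal/mol at M06-2X/6-311+G(d,p), 11.3 kcal/mol at M06-2X/6-31G(d) and 14.2 kcal/mol at ωB97X-D/6-311+G(d,p).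

Now the reaction energies, same order of levels. The level of the geometries returns a reaction energy in electronic energy between the separate, relaxed molecules of the two sides at B3LYP-D3(BJ)/def2-SVP in the gas phase that comes to -34.2 kcal/mol. Next comes a reaction energy in electronic energy between the separate, relaxed molecules of the two sides at M06-2X/6-311+G(d,p)//B3LYP-D3(BJ)/def2-SVP in the gas phase that comes to -39.3 kcal/mol. Then there is a reaction energy in electronic energy between the separate, relaxed molecules of the two sides at M06-2X/6-31G(d)//B3LYP-D3(BJ)/def2-SVP in the gas phase that comes to -43.7 kcal/mol. The remaining single point has a reaction energy in electronic energy between the separate, relaxed molecules of the two sides at ωB97X-D/6-311+G(d,p)//B3LYP-D3(BJ)/def2-SVP in the gas phase that comes to -39.7 kcal/mol.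

Finally the shifts in the barrier against the level of the geometries. Going from B3LYP-D3(BJ)/def2-SVP to M06-2X/6-311+G(d,p)//B3LYP-D3(BJ)/def2-SVP, in electronic energy in the gas phase, raises the barrier, counted from the separated molecules, by 2.3 kcal/mol. Going from B3LYP-D3(BJ)/def2-SVP to M06-2X/6-31G(d)//B3LYP-D3(BJ)/def2-SVP, in electronic energy in the gas phase, moves the barrier, counted from the separated molecules, by 0.5 kcal/mol, which counts as about the same. Going from B3LYP-D3(BJ)/def2-SVP to ωB97X-D/6-311+G(d,p)//B3LYP-D3(BJ)/def2-SVP, in electronic energy in the gas phase, raises the barrier, counted from the separated molecules, by 3.5 kcal/mol.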